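`O=[CH:4][CH2:3][N:7]=[O:1]`

Student: If I quote a barrier for this formyl shift, how much does the number depend on the level I name with it?

Tutor: Begin with the ring in which the bonds change. At the saddle point the reacting atoms C3, C4 and N7 form a ring of three atoms. To see where that ring comes from, read the reactant `O=[CH:4][CH2:3][N:7]=[O:1]`. The formyl carbon C4 is attached to the methylene carbon C3, and C3 carries the nitroso nitrogen N7, which is doubly bonded to O1. Now read the product `O=[CH:4][N+:7]([O-:1])=[CH2:3]`. There the formyl group sits on nitrogen, N7 has a positive formal charge, O1 a negative one, and C3 has become a terminal methylene group. So the formyl carbon moves from one neighbour to the next: C4-N7 forms and C3-C4 breaks. In the drawings, C3-N7 rises to a double bond and N7-O1 drops to a single bond. The whole change is `O=[CH:4][CH2:3][N:7]=[O:1]>>O=[CH:4][N+:7]([O-:1])=[CH2:3]`.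

The saddle point and the minima on both sides of it were optimised at B3LYP-D3(BJ)/def2-SVP in the gas phase. The other levels are single points on those same geometries. That leaves your question in three parts. How high is the climb at the geometry's own level? What does the dispersion term do to it? And where does the number go with the other two functionals and their basis set?

A convention comes before any energy: energies are given in electronic energy at B3LYP-D3(BJ)/def2-SVP in the gas phase, unless something else is named, and a barrier is counted from the minimum at the reactant end of the path. For the formyl shift the calculation gives a barrier of 33.4 kcal/mol in electronic energy above the minimum at the reactant end of the path at B3LYP-D3(BJ)/def2-SVP in the gas phase. The product side is described by a reaction energy of -5.3 kcal/mol in electronic energy between the minima at the two ends of the path at B3LYP-D3(BJ)/def2-SVP in the gas phase.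

Now to the second part of your question. For the same shift the calculation also gives a barrier of 33.4 kcal/mol in electronic energy above the minimum at the reactant end of the path at B3LYP/def2-SVP//B3LYP-D3(BJ)/def2-SVP in the gas phase. Put as a shift, at B3LYP-D3(BJ)/def2-SVP, in electronic energy, the D3(BJ) dispersion term moves the barrier, counted from the minimum at the reactant end of the path, by 0.1 kcal/mol, which counts as about the same. For the two ends of the path the calculation gives a reaction energy of -5.1 kcal/mol in electronic energy between the minima at the two ends of the path at B3LYP/def2-SVP//B3LYP-D3(BJ)/def2-SVP in the gas phase.

Now change the functional and the basis set. The next level yields a barrier of 36.5 kcal/mol in electronic energy above the minimum at the reactant end of the path at M06-2X/def2-TZVP//B3LYP-D3(BJ)/def2-SVP in the gas phase. Against the geometry's own level, going from B3LYP-D3(BJ)/def2-SVP to M06-2X/def2-TZVP//B3LYP-D3(BJ)/def2-SVP, in electronic energy in the gas phase, raises the barrier, counted from the minimum at the reactant end of the path, by 3.0 kcal/mol. For the two ends of the path the same level gives a reaction energy of -2.4 kcal/mol in electronic energy between the minima at the two ends of the path at M06-2X/def2-TZVP//B3LYP-D3(BJ)/def2-SVP in the gas phase.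

The remaining functional yields a barrier of 37.8 kcal/mol in electronic energy above the minimum at the reactant end of the path at ωB97M-V/def2-TZVP//B3LYP-D3(BJ)/def2-SVP in the gas phase. For the two ends it gives a reaction energy of -0.3 kcal/mol in electronic energy between the minima at the two ends of the path at ωB97M-V/def2-TZVP//B3LYP-D3(BJ)/def2-SVP in the gas phase. As for the shift you asked about, going from B3LYP-D3(BJ)/def2-SVP to ωB97M-V/def2-TZVP//B3LYP-D3(BJ)/def2-SVP, in electronic energy in the gas phase, raises the barrier, counted from the minimum at the reactant end of the path, by 4.4 kcal/mol.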